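Start with the groups on the reacting atoms, as you can read them off the drawing: `c1cc[c:9]([O:1]/[CH:5]=[N:2]/c2cccnc2)cc1>>c1cc[c:9]([N:2](c2cccnc2)[CH:5]=[O:1])cc1`. The step drawn here, read from left to right, is a Chapman rearrangement.

What do you have on the left? An imidate. O1 has two neighbours: C9, a ring carbon of a phenyl group, and C5. C5 carries one hydrogen, its single bond to O1 and a double bond to N2. N2 has two neighbours as well: C5 and a ring carbon of a pyridyl group. That pyridyl ring has six ring atoms, one of them nitrogen, and one ring carbon separates this nitrogen from the carbon of attachment.

And on the right? A formamide with two aryl groups on its nitrogen. N2 now has three neighbours: C5, the pyridyl group and the phenyl group, joined through C9. C5 is the formyl carbon, bearing its hydrogen, and O1 is the carbonyl oxygen, with C5 as its one neighbour. Count the atoms on each side and you will see that the two molecules are isomers.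

Which bonds are new, and which are gone? C9-N2 is the new bond, between the phenyl carbon and the nitrogen. C9-O1 breaks, and the phenyl group parts from the oxygen. What happens between the three atoms of the central chain? As drawn, O1-C5 rises to a double bond, and C5-N2 drops to a single bond.

The comparison is of electronic energies in the gas phase; the geometries come from B3LYP-D3(BJ)/def2-SVP and stay the same at both levels; each reaction energy is taken between the reactant and the product, each at its lowest located minimum. This step's reaction energy is -17.6 kcal/mol at B3LYP-D3(BJ)/def2-SVP and -17.3 kcal/mol at B3LYP-D3(BJ)/def2-TZVP: the reaction energy shifts by +0.3 kcal/mol. Among the 151 steps counted for this class, the median shift is +1.0 kcal/mol, with eight of ten between +0.2 kcal/mol and +1.6 kcal/mol; among those counted, this step lies inside that span. Given a further step of the class, its reaction energy at B3LYP-D3(BJ)/def2-SVP plus 1.0 kcal/mol stands for the one at B3LYP-D3(BJ)/def2-TZVP, with a margin of 0.8 kcal/mol, that span's farthest reach from its median; such a margin covers the move from one level to the other and says nothing of the error left at the second. On this step: -17.6 kcal/mol plus 1.0 kcal/mol gives -16.6 kcal/mol; the value computed at B3LYP-D3(BJ)/def2-TZVP is -17.3 kcal/mol; the difference, 0.7 kcal/mol, is inside the margin.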